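Let us begin with the drawn structures on the board: `c1(c(O)ccc2c1[C@@H]([C@@]13[C@H]2CC[C@@]([OH:8])(C(=C)C1)C3)C(OC)=O)C.O=[C:5](C)[n+:7]1ccn(c1)C.O=C(C)[O-:2]>>C1[C@]2([O:8][C:5](=O)C)C[C@]3([C@H](c4ccc(O)c(C)c4[C@@H]3C(=O)OC)C1)CC2=C.[OH:2]C(C)=O.c1n(C)cc[n:7]1`. The substrate carries H8 on O8, the acetyl methylimidazolium holds C5 on N7 of its ring, and the acetate brings O2. Reading across the arrow, O8-C5 and H8-O2 form, while C5-N7 and O8-H8 break. In kind, the step is an acyl transfer from an acyl imidazolium ion to an alcohol, with a carboxylate taking the proton.

We want to know how high the barrier is, and how long C5-N7 and H8-O2 are at the transition state. The forecaster had the structures, the bonds that change, the method and the questions, but no number.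

The forecaster reasoned that the reactants in the gas phase would lie as a tight ion pair, and that part of that attraction would have to be given up with the charge neutralised. A very strong acylating agent with an excellent neutral leaving group should push the barrier down. The forecaster judged that a tertiary alcohol at a bridgehead would have difficulty reaching C5, and that the acetate would have to stay close enough to bridge the proton. Weighed against each other, these pulls should give the forecast for the barrier.

The forecaster pictured C5-N7 as long and weak in the acetyl methylimidazolium. It reasoned that this bond would stretch noticeably with C5 pyramidalising, and that so good a leaving group would leave it substantially loosened at the saddle point.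

The forecaster argued that an alkoxide would be far more basic than acetate in the gas phase, so H8 could not move fully until O8 had bonded well to C5. It reasoned that the acetate in the gas phase would be a strong base, and that the attack would need much of the oxygen's nucleophilicity released, so H8 should sit slightly beyond the midpoint toward O2.

Now we turn to the calculation. The origin of both geometries and energies is a neural network potential, OrbMol v2. The potential approximates ωB97M-V with def2-TZVPD. A small network taught on like steps at the potential's target DFT level corrected each electronic energy. Gas-phase electronic energy is meant, measured from the reactant-side minimum; at the reactant end the molecules lie together as a single complex.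

Between the two sides we write down a -18.5 kcal/mol reaction energy from start to end of the path, the products staying together as one complex. For the step itself we write a barrier of 10.7 kcal/mol, and the blind forecast of 17.0 kcal/mol for the barrier turned out 6.3 kcal/mol too high. The start is one located arrangement of the partners, in one conformer, which need not be the lowest.

Next we look at the bonds. Wiberg bond orders were computed with GFN2-xTB. On the oxygen attacking C5, the saddle point has O8-C5 of length 2.01 Å in the transition structure and an O8-C5 bond order of 0.31. The product has an O8-C5 length of 1.36 Å in the path's last minimum.

We move to the leaving nitrogen. The reactant has C5-N7 measuring 1.44 Å at the start of the path. At the transition state we read a C5-N7 bond order of 0.84 at the transition state with C5-N7 measuring 1.50 Å in the transition structure. The guess of 1.75 Å for C5-N7 was 0.25 Å too long.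

That leaves the proton. The reactant has O8-H8 of length 0.99 Å at the reactant end. At the saddle point we read an O8-H8 bond order of 0.31 in the transition state with O8-H8 measuring 1.29 Å in the transition state. On the acetate side, the product has an H8-O2 separation of 0.97 Å in the path's last minimum. The saddle point has an H8-O2 bond order of 0.52 in the transition structure with H8-O2 at 1.14 Å at the saddle point. The forecast of 1.15 Å for H8-O2 was 0.01 Å too long. Electronic energies include no zero-point energy, while a hydrogen moves in this step. At the end of this path the imidazole has left the carbon; a shallow tetrahedral adduct on the way is not ruled out at the reference level.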